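The bonds to make and break are read off this drawing: `CO[c:5]1[cH:8][cH:3]c(=O)o[cH:2]1.CO[C:9]#[C:7]C>>CO[C:5]1=[CH:8][C@@H:3]2C(=O)O[C@H:2]1[C:7](C)=[C:9]2OC`. As drawn, from left to right, this step is a Diels-Alder reaction of a 2-pyrone with an alkyne.

Two bonds form, C3-C9 and C2-C7, and no bond breaks outright: the two molecules are joined at two points. The remaining changes are changes of bond order as drawn. C3-C8 drops to a single bond, C5-C2 drops to a single bond, and C8-C5 rises to a double bond. C9-C7, a triple bond on the left, is a double bond on the right.

The left side holds two molecules. One is a six-membered cyclic ester with a methoxy group on one ring carbon. The other is a short alkyne with a methyl group at one end and a methoxy group at the other. C3 carries a hydrogen and stands next to the carbonyl carbon of the ring, while C2 carries a hydrogen and stands next to the ring oxygen. C9 bears the methoxy group of the alkyne, C7 bears its methyl group, and C5 bears the methoxy group of the ring.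

The right side holds one molecule, a bicyclic ester. C3 and C2 are its bridgeheads, and three bridges of two atoms each run between them: C8 with C5, C9 with C7, and the carbonyl carbon with the ester oxygen.

Everything here is at B3LYP-D3(BJ)/def2-SVP in the gas phase, the geometries and harmonic frequencies too; throughout this class two molecules become one; a reaction energy here is the product side's energy less the reactant side's, taken between the separate, relaxed molecules of the two sides; free energies are for ideal gases at 298.15 K, each species at 1 atm. The electronic reaction energy of this step, -48.4 kcal/mol, becomes -29.7 kcal/mol in free energy: the correction amounts to +18.7 kcal/mol. The entropy term alone comes to +15.7 kcal/mol: the product is one molecule where two moved and turned freely, and that motion is now vibration; beside the entropy term stands +3.0 kcal/mol of zero-point energy and thermal enthalpy. Over 22,021 computed steps of every class in which two molecules become one (up to 28 non-hydrogen atoms), the corrections have their median at +18.1 kcal/mol; +16.1 kcal/mol to +19.7 kcal/mol holds four in five; for a step whose class is not counted, that gives: electronic reaction energy plus 18.1 kcal/mol, margin 2.0 kcal/mol. That margin comes from the classes counted, most of them cycloadditions, and does not hold for every class: many steps that join two molecules add only about 15 kcal/mol. In this class by itself 389 steps are counted: a median correction of +18.1 kcal/mol, with four in five from +16.6 kcal/mol to +18.9 kcal/mol; this step's own correction lies inside that range. The class's rule gives a further step's reaction energy in free energy as its electronic reaction energy plus 18.1 kcal/mol, give or take 1.5 kcal/mol, as far as that range reaches from the median; such a margin covers the correction alone and says nothing of how accurate either reaction energy is. On this step, by the count of molecules alone, -48.4 kcal/mol plus 18.1 kcal/mol gives -30.3 kcal/mol, 0.6 kcal/mol from the computed -29.7 kcal/mol: inside the count's margin of 2.0 kcal/mol. By the class's rule the estimate is -48.4 kcal/mol plus 18.1 kcal/mol, or -30.3 kcal/mol: a gap of 0.6 kcal/mol to the computed -29.7 kcal/mol, inside that rule's margin of 1.5 kcal/mol; here the two rules come equally near.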